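`CS[C:2]1(SC)[N:3]=[N:7][C:5](C)(C)[O:4]1`

Start with the reactant as drawn. It is a five-membered ring. C2 carries two methylthio groups and C5 carries two methyl groups. O4 links those two carbons on one side of the ring, and N3 and N7, joined by a double bond, link them on the other.

The step as drawn is `CS[C:2]1(SC)[N:3]=[N:7][C:5](C)(C)[O:4]1>>CS[C:2](SC)=[O+:4][C-:5](C)C.[N:3]#[N:7]`.

As drawn, from left to right, this step is a loss of dinitrogen from a 2,5-dihydro-1,3,4-oxadiazole to a short-lived carbonyl ylide.

C2-N3 breaks and N7-C5 breaks, and the nitrogen pair leaves as dinitrogen. The remaining three atoms, C2, O4 and C5, stay joined in the open ylide.

The forecaster reasoned that the two methylthio groups on C2 should help carry the positive charge that would develop there. It reasoned that the two methyls on C5 should give the other end some relief. The forecaster expected a barrier lower than for an unsubstituted ring, but one held up by two single bonds loosening at once. The forecaster reasoned that turning the azo double bond into the dinitrogen triple bond and opening the ring should pay more than a charge-separated ylide would cost. It concluded that the step should run clearly downhill.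

Barriers are counted from the reactant at its lowest located minimum; unless something else is named they are given in electronic energy, in the gas phase, at ωB97M-V/def2-TZVP//B3LYP-D3(BJ)/def2-SVP.

Now for the height of the climb. The calculation gives a barrier of 34.0 kcal/mol in electronic energy above the reactant at its lowest located minimum at ωB97M-V/def2-TZVP//B3LYP-D3(BJ)/def2-SVP in the gas phase. The blind forecast of 30.0 kcal/mol for the barrier in electronic energy above the reactant at its lowest located minimum at ωB97M-V/def2-TZVP//B3LYP-D3(BJ)/def2-SVP in the gas phase was 4.0 kcal/mol too low.

That figure is the bare electronic energy, and other kinds of energy can be quoted for the same saddle point. Zero-point energy is the vibrational energy a molecule keeps even at the bottom of its well, which no cooling can take away. Including that term gives a barrier of 31.3 kcal/mol in electronic energy with zero-point energy above the reactant at its lowest located minimum at ωB97M-V/def2-TZVP//B3LYP-D3(BJ)/def2-SVP in the gas phase. Enthalpy comes next, with a barrier of 31.9 kcal/mol in enthalpy above the reactant at its lowest located minimum at ωB97M-V/def2-TZVP//B3LYP-D3(BJ)/def2-SVP in the gas phase. Free energy then gives a barrier of 30.8 kcal/mol in free energy (harmonic, 1 atm) above the reactant at its lowest located minimum at ωB97M-V/def2-TZVP//B3LYP-D3(BJ)/def2-SVP in the gas phase. As a shift, going from electronic energy to free energy (harmonic, 1 atm) at B3LYP-D3(BJ)/def2-SVP in the gas phase lowers the barrier, counted from the reactant at its lowest located minimum, by 3.2 kcal/mol. Switching the standard state gives a barrier of 30.8 kcal/mol in free energy (harmonic, 1 M) above the reactant at its lowest located minimum at ωB97M-V/def2-TZVP//B3LYP-D3(BJ)/def2-SVP in the gas phase. A separate treatment of the low modes gives a barrier of 30.7 kcal/mol in free energy (low modes after Grimme, 1 atm) above the reactant at its lowest located minimum at ωB97M-V/def2-TZVP//B3LYP-D3(BJ)/def2-SVP in the gas phase, and switching the standard state once again gives a barrier of 30.7 kcal/mol in free energy (low modes after Grimme, 1 M) above the reactant at its lowest located minimum at ωB97M-V/def2-TZVP//B3LYP-D3(BJ)/def2-SVP in the gas phase.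

Where does the count start? The minimum at the reactant end of the path is a starting point of its own. From that point the calculation finds a barrier of 33.6 kcal/mol in electronic energy above the minimum at the reactant end of the path at ωB97M-V/def2-TZVP//B3LYP-D3(BJ)/def2-SVP in the gas phase.

Last comes where the step leads. This step has a reaction energy in electronic energy between the separate, relaxed molecules of the two sides at ωB97M-V/def2-TZVP//B3LYP-D3(BJ)/def2-SVP in the gas phase that comes to 29.3 kcal/mol. The blind forecast of -15.0 kcal/mol for the reaction energy in electronic energy between the separate, relaxed molecules of the two sides at ωB97M-V/def2-TZVP//B3LYP-D3(BJ)/def2-SVP in the gas phase was 44.3 kcal/mol too low. The path has a reaction energy in electronic energy between the minima at the two ends of the path at ωB97M-V/def2-TZVP//B3LYP-D3(BJ)/def2-SVP in the gas phase that comes to 27.0 kcal/mol. The same path has a reaction energy in electronic energy between the minima at the two ends of the path at B3LYP-D3(BJ)/def2-SVP in the gas phase that comes to 18.4 kcal/mol.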